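At the reactant end of the path stands `[H]/[N:9]=[CH:6]/[C:3](=C)[C:5]#N`, with every bond still as drawn. The imine nitrogen N9 carries one hydrogen and is double-bonded to C6. C6 is joined by a single bond to C3, and C3 bears both a terminal methylene group and the cyano carbon C5. The product is `C=[C:3]=[CH:6][NH:9][C:5]#N`: the cyano group now sits on nitrogen, and C3 has become the middle carbon of a cumulated pair of double bonds. Written out in full, the step is `[H]/[N:9]=[CH:6]/[C:3](=C)[C:5]#N>>C=[C:3]=[CH:6][NH:9][C:5]#N`.

Comparing the two drawings fixes what has to happen. N9-C5 forms and C3-C5 breaks, so the cyano group migrates from carbon to nitrogen. Along the chain that the group travels over, C3-C6 rises to a double bond and C6-N9 drops to a single bond. At the transition state the reacting atoms N9, C6, C3 and C5 form a ring of four atoms.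

The drawings leave several matters open. Does the cyano carbon let go of C3 while it takes hold of N9, or is one of these events further along than the other? Where on the path does the energy reach its top? How high is that top?

Two conventions are needed for what comes next. For the energies, unless something else is named, an energy here is an electronic energy at B3LYP-D3(BJ)/def2-SVP in the gas phase, and a barrier is counted from the minimum at the reactant end of the path. For the bonding, the bond orders are of Wiberg's kind, in the IAO basis.

The place to look in the middle of the path is C5, which has two partners there. In the calculation, at 49% of the stretch of the path in which the bonds change the electronic energy at B3LYP-D3(BJ)/def2-SVP in the gas phase is 67.4 kcal/mol above the minimum at the reactant end of the path, with N9-C5 at 1.55 Å (bond order 0.73), C3-C5 at 1.69 Å (0.77). The two distances and the two bond orders at C5 can be read side by side at this point, and they show how the migrating carbon is shared between its old and its new partner.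

The sequence of the two events is a separate question, answered over the whole path and not from a single geometry. As for that sequence, along the path N9-C5 changes before C3-C5. The position of the saddle point can be given in the same terms: the transition state lies at 64% of the stretch of the path in which the bonds change.

Beyond the saddle point the interest shifts to what remains of the old link from C5 to C3, and to the state of the new link to nitrogen. Close to the product end of the stretch, at 96% of the stretch of the path in which the bonds change the electronic energy at B3LYP-D3(BJ)/def2-SVP in the gas phase is 50.1 kcal/mol above the minimum at the reactant end of the path, with N9-C5 at 1.36 Å (bond order 1.13), C3-C5 at 2.21 Å (0.09).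

There remains the height of the top itself. The path's own level yields a 71.6 kcal/mol barrier in electronic energy above the minimum at the reactant end of the path at B3LYP-D3(BJ)/def2-SVP in the gas phase. A single-point energy on the same geometries gives a 77.8 kcal/mol barrier in electronic energy above the minimum at the reactant end of the path at ωB97M-V/def2-TZVP//B3LYP-D3(BJ)/def2-SVP in the gas phase.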